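`[H]/N=C\[C:1]1=[CH:3][CH:5](O)[CH2:2]1`

C5-C2 has to break, and C5-C3, C1-C3 and C2-C1 have to change their order, in this reaction: `[H]/N=C\[C:1]1=[CH:3][CH:5](O)[CH2:2]1>>[H]/N=C\[C:1](/[CH:3]=[CH:5]\O)=[CH2:2]`. Its class: steps of two public data sets, computed anew, in which bonds between the same elements form, break and change their order in the same pattern.

What is the starting molecule? It is `[H]/N=C\[C:1]1=[CH:3][CH:5](O)[CH2:2]1`, a cyclobutene. Its four-membered carbon ring runs from C1 through C3 and C5 to C2 and back to C1, and the one double bond of the ring lies between C1 and C3.

What sits on these ring atoms? C1 carries the side chain, a carbon with one hydrogen, doubly bonded to a nitrogen that bears one hydrogen of its own: an imine group. C3 carries one hydrogen. C5 carries one hydrogen and a hydroxyl group. C2 is a methylene carbon with two hydrogens, joined to C1 and to C5.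

What has to happen to the ring? C5-C2 breaks, and the ring is lost with it. C5-C3 rises to a double bond, C2-C1 rises to a double bond, and C1-C3 drops to a single bond. No new bond joins atoms that were apart, and no hydrogen changes its place. The imine group and the hydroxyl group stand on the same carbons on both sides of the arrow.

What does the product hold? The product `[H]/N=C\[C:1](=[CH2:2])/[CH:3]=[CH:5]\O` is an open-chain diene. C2 is now a methylene end. C1 bears that methylene end, C3 and the imine group. The hydroxyl group on C5 stands on a double bond, an enol unit.

Electronic energies in the gas phase, barriers from the minimum at the reactant end of the path; both levels on geometries from B3LYP-D3(BJ)/def2-SVP. This step's barrier is 38.4 kcal/mol at B3LYP/def2-SVP and 37.5 kcal/mol at B3LYP-D3(BJ)/def2-SVP: it moves by -0.9 kcal/mol. Of its class 40 steps are computed alike: for them that move has a median of -0.4 kcal/mol, and eight of ten lie between -0.7 kcal/mol and -0.1 kcal/mol: this step lies under the lower end of that span. Add the class's median to a barrier at B3LYP/def2-SVP: in eight of ten or more of these steps the sum lay within 0.3 kcal/mol of the barrier at B3LYP-D3(BJ)/def2-SVP; on a next step of the class allow for as much. For this step the sum is 38.0 kcal/mol and the barrier at B3LYP-D3(BJ)/def2-SVP 37.5 kcal/mol: 0.5 kcal/mol apart, outside the allowance; with nothing added the two barriers lie 0.9 kcal/mol apart; this step is one of the 40 steps counted.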